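Look at the groups that sit on or next to the reacting atoms in this reaction: `c1ccc([C:7]2=[CH:4][CH:3]=[CH:2]C[CH2:8]2)nc1>>c1ccc([C:7]2=[CH:8]C[CH2:2][CH:3]=[CH:4]2)nc1`. As drawn, from left to right, this step is a [1,5]-sigmatropic hydrogen shift.

What do you see on the left? You see a six-membered carbon ring with one substituent, a pyridine ring attached through its carbon next to the ring nitrogen. That substituent sits on C7, a reacting atom. The ring neighbours of C7 are C4 and C8. C4 bears one hydrogen and is doubly bonded to C7. It is joined to C3, which also bears one hydrogen, and C3 is doubly bonded to C2. So the carbon ring holds two double bonds, C7-C4 and C3-C2, linked by the single bond C4-C3.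

What closes the ring? C2 bears one hydrogen and is joined to a methylene carbon without a label, and that methylene is joined to C8. C8 is a methylene as well, and one of its two hydrogens is H8. Apart from the pyridine ring on C7, the reacting carbons carry only hydrogen. The pyridine ring and the unlabelled methylene take part in none of the bonds that change.

Which bonds do change? H8-C8 breaks and H8-C2 forms. C8-C7 rises to a double bond, C4-C3 rises to a double bond, C7-C4 drops to a single bond, and C3-C2 drops to a single bond.

What is new in the product? C2 is now a methylene carrying the former H8, C8 bears one hydrogen, and C7 still bears the pyridine ring.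

The geometries come from B3LYP-D3(BJ)/def2-SVP; the barriers, electronic energies in the gas phase, count from the reactant at its lowest located minimum. The barrier of this step: 44.4 kcal/mol at B3LYP-D3(BJ)/def2-SVP; 45.2 kcal/mol at B3LYP-D3(BJ)/def2-TZVP; the move, +0.8 kcal/mol. In its class, 502 steps computed alike, the same change comes to +1.4 kcal/mol in the median and to between +0.7 kcal/mol and +1.9 kcal/mol in eight of ten: this step lies inside that span. In eight of ten or more of these steps the class's median, added to the barrier at B3LYP-D3(BJ)/def2-SVP, gave the barrier at B3LYP-D3(BJ)/def2-TZVP to within 0.7 kcal/mol: on a next step of the class computed alike allow for that much. On this step itself 44.4 kcal/mol with the median added gives 45.8 kcal/mol, 0.6 kcal/mol from the 45.2 kcal/mol at B3LYP-D3(BJ)/def2-TZVP: within that allowance.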